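Question: for the exo cycloaddition of `CCc1ccco1` to `N#C/C=C/Cl`, what does "the barrier" come to, and how does that figure depend on the way it is quoted?

Start with the structures as drawn. In the furan `CC[c:5]1o[cH:3][cH:2][cH:4]1`, C5 carries the ethyl group and is bonded to the ring oxygen, as is C3, which carries only a hydrogen. In the alkene `N#C/[CH:6]=[CH:1]/Cl`, C6 carries the cyano group and C1 the chlorine. C5-C6 forms and C3-C1 forms, giving `CC[C@@:5]12[CH:4]=[CH:2][C@@H:3](O1)[C@H:1](Cl)[C@H:6]2C#N`, in which the oxygen bridges C5 and C3. C4-C2 rises to a double bond, while C5-C4, C2-C3 and C6-C1 each drop to a single bond. The reacting atoms form a ring of six atoms at the saddle point.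

The forecaster reasoned that the cyano group would speed the addition. It thought that the chlorine on C1 and the quaternary centre arising at C5 would each add something to the climb. The forecaster argued that the furan gives up a stabilisation of its ring, so the barrier should be rather high for a cycloaddition. The product was thought to be an uneasy bicycle, so the energy released was expected to be limited.

A convention is needed now: what follows is electronic energy at ωB97M-V/def2-TZVP on geometries from B3LYP-D3(BJ)/def2-SVP in the gas phase wherever nothing else is named, with each barrier counted from the separated molecules. For the climb to the saddle point the calculation gives a barrier in electronic energy above the separated molecules at ωB97M-V/def2-TZVP//B3LYP-D3(BJ)/def2-SVP in the gas phase that comes to 17.3 kcal/mol. The blind forecast of 19.0 kcal/mol for the barrier in electronic energy above the separated molecules at ωB97M-V/def2-TZVP//B3LYP-D3(BJ)/def2-SVP in the gas phase came out 1.7 kcal/mol too high, which counts as a hit. On the product side stands a -16.0 kcal/mol reaction energy in electronic energy between the separate, relaxed molecules of the two sides at ωB97M-V/def2-TZVP//B3LYP-D3(BJ)/def2-SVP in the gas phase. As to that second quantity, the blind forecast of -14.0 kcal/mol for the reaction energy in electronic energy between the separate, relaxed molecules of the two sides at ωB97M-V/def2-TZVP//B3LYP-D3(BJ)/def2-SVP in the gas phase came out 2.0 kcal/mol too high, which counts as a hit.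

Now the kind of energy. With vibrations at rest included, one finds a barrier in electronic energy with zero-point energy above the separated molecules at ωB97M-V/def2-TZVP//B3LYP-D3(BJ)/def2-SVP in the gas phase that comes to 18.5 kcal/mol. The enthalpy of activation is the difference in enthalpy between the saddle point and the starting molecules, thermal energy included. Here it appears as a barrier in enthalpy above the separated molecules at ωB97M-V/def2-TZVP//B3LYP-D3(BJ)/def2-SVP in the gas phase that comes to 17.8 kcal/mol. The next kind is a barrier in free energy (harmonic, 1 atm) above the separated molecules at ωB97M-V/def2-TZVP//B3LYP-D3(BJ)/def2-SVP in the gas phase that comes to 31.9 kcal/mol. Treating the low modes differently leads to a barrier in free energy (low modes after Grimme, 1 atm) above the separated molecules at ωB97M-V/def2-TZVP//B3LYP-D3(BJ)/def2-SVP in the gas phase that comes to 32.4 kcal/mol. Changing the standard state as well leaves a barrier in free energy (low modes after Grimme, 1 M) above the separated molecules at ωB97M-V/def2-TZVP//B3LYP-D3(BJ)/def2-SVP in the gas phase that comes to 30.5 kcal/mol.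

Finally the level of theory: keeping the structures of the saddle point and of the minima on both sides as B3LYP-D3(BJ)/def2-SVP gave them, the barrier in electronic energy above the separated molecules in the gas phase is 12.8 kcal/mol at B3LYP-D3(BJ)/def2-SVP, 11.6 kcal/mol at B3LYP-D3(BJ)/6-31G(d), 9.6 kcal/mol at PBE0-D3(BJ)/def2-SVP, 15.5 kcal/mol at ωB97X-D/def2-SVP and 17.3 kcal/mol at ωB97M-V/def2-TZVP.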